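`C/[CH:5]=[CH:6]/[CH2:1][CH2:2]/[CH:3]=[CH:4]/C(N)=O>>C[C@@H:5]([CH:6]=[CH2:1])[C@@H:4](C(N)=O)[CH:3]=[CH2:2]`

`CC(=O)/[CH:4]=[CH:3]/[CH2:2][CH2:1]/[CH:6]=[CH:5]/C>>CC(=O)[C@H:4]([C@@H:5](C)[CH:6]=[CH2:1])[CH:3]=[CH2:2]`

One class holds both reactions shown: taken from left to right as drawn, either one is a Cope rearrangement.

The single change between the two reactions is the group on C4: the carbamoyl member carries a carbamoyl group there, the acetyl member an acetyl group. On the left-hand side of each reaction stands one open-chain molecule with two carbon-carbon double bonds, C5-C6 and C3-C4, linked through the methylene carbons C1 and C2. A methyl group sits on C5 at one end of this chain, and the changed group sits on C4 at the other. On the right-hand side stands one open-chain molecule again, with a new backbone. In both reactions, C1-C2 breaks and C5-C4 forms. C5-C6 drops to a single bond and C3-C4 drops to a single bond; C6-C1 rises to a double bond and C2-C3 rises to a double bond. In each member the group sits directly on C4, an atom whose bonds change, on both sides of the reaction. On the left-hand side C4 is double-bonded to C3; on the right-hand side C4 is singly bonded to C3 and to C5.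

Right-hand side less left-hand side, taken between the reactant and the product, each at its lowest located minimum: that is either member's reaction energy; which member has the lower, that is the more negative, reaction energy is said only for differences above 1.0 kcal/mol; what is compared throughout is the electronic reaction energy at B3LYP-D3(BJ)/def2-SVP; the same structures, those optimised in the gas phase, are used in both media.

Taken in the gas phase, the reaction energy is 4.8 kcal/mol in the carbamoyl member's case and 6.6 kcal/mol in the acetyl member's; the carbamoyl member's reaction energy is the lower of the two, by 1.8 kcal/mol.

The reaction energies in a conductor-like polarizable continuum model of acetonitrile are 6.6 kcal/mol (the carbamoyl member) and 7.1 kcal/mol (the acetyl member); the two differ by 0.5 kcal/mol: too close to call.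

Run the acetyl member's reaction forwards and the carbamoyl member's backwards, on paper: the energy of that exchange is the acetyl member's reaction energy less the carbamoyl member's.

Putting the conductor-like model of acetonitrile in place of the gas phase shifts the carbamoyl member's reaction energy by +1.8 kcal/mol and the acetyl member's by +0.5 kcal/mol; the difference was +1.8 kcal/mol and becomes +0.5 kcal/mol: a change of 1.3 kcal/mol.

In this class, where 218 pairs of 172 reactions are counted, 0.3 kcal/mol is the median size of a difference's change, 0.3 kcal/mol that of a reaction energy's shift; in eight pairs out of ten the change is 0.7 kcal/mol or less; a lower member is named in the gas phase in 157 pairs; in the conductor-like model of acetonitrile that member stays lower in 147, gives way in none, and the call is too close in 10; this pair is part of that count.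

On a further pair from this class, the difference in the gas phase serves as the estimate in the conductor-like model of acetonitrile, to within 0.7 kcal/mol eight times out of ten; of the 157 ranked pairs the ranking survives in 147; for a single reaction energy the median shift, 0.3 kcal/mol, is not above the 0.3 kcal/mol by which a difference changes; the counts compare one setting with the other and give no verdict on the continuum model.

This pair: a change of 1.3 kcal/mol in the difference, outside the 0.7 kcal/mol that covers eight pairs in ten; in the gas phase the lower reaction energy belongs to the carbamoyl member; in the conductor-like model of acetonitrile the call is too close.

How often such an estimate holds was counted on some computed cases of the class; for further cases it may hold less often.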